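In the ring molecule `O=c1o[cH:3][cH:5][cH:7][c:9]1C(F)(F)F` a trifluoromethyl group stands on C9, the ring carbon joined to the carbonyl carbon, while C3 is bonded to the ring oxygen. Between C3 and C9 runs the chain through C5 and C7, and on the other side the ring oxygen and the carbonyl carbon link the same two atoms. The alkyne `FC(F)(F)[C:1]#[CH:2]` has a hydrogen on C2 and a trifluoromethyl group on C1. In the second alkyne, `C1CC1[C:1]#[CH:2]`, a cyclopropyl group takes that place on C1, and the ring molecule stays the same. The reaction as drawn is `O=c1o[cH:3][cH:5][cH:7][c:9]1C(F)(F)F.FC(F)(F)[C:1]#[CH:2]>>O=C1O[C@H:3]2[CH:5]=[CH:7][C@:9]1(C(F)(F)F)[CH:2]=[C:1]2C(F)(F)F`. Two bonds form, C9-C2 and C3-C1, and the product has a double bond between C5 and C7 and another between C2 and C1. The one change therefore sits directly on C1, an atom that gains a new bond.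

The forecaster judged the ring diene to be electron-poor. The forecaster reasoned that the lactone carbonyl and the trifluoromethyl group on C9 would lower its frontier orbitals. Such a diene should react best with an alkyne that can donate electron density. The forecaster thought the cyclopropyl group a mild donor that would improve the orbital match. The trifluoromethyl group on C1 was expected to do the opposite and leave both partners electron-poor. The forecaster concluded that the cyclopropyl member would have the lower barrier and that the mild donor character would limit the gap.

Unless something else is named, an energy here is an electronic energy at ωB97M-V/def2-TZVP on geometries from B3LYP-D3(BJ)/def2-SVP in the gas phase, and a barrier is counted from the separated molecules. The blind forecast that the cyclopropyl member would have the lower barrier does not hold: the barrier in electronic energy above the separated molecules at ωB97M-V/def2-TZVP//B3LYP-D3(BJ)/def2-SVP in the gas phase for the cyclopropyl member, 22.4 kcal/mol, is higher than that for the trifluoromethyl member, 18.9 kcal/mol. Between the two members, the barrier in electronic energy above the separated molecules at ωB97M-V/def2-TZVP//B3LYP-D3(BJ)/def2-SVP in the gas phase of the cyclopropyl member lies 3.5 kcal/mol above that of the trifluoromethyl member. On the size of that difference, the blind forecast of 3.0 kcal/mol for the gap by which the cyclopropyl member would lie below the other, both barriers taken in electronic energy above the separated molecules at ωB97M-V/def2-TZVP//B3LYP-D3(BJ)/def2-SVP in the gas phase, came out 6.5 kcal/mol too large. For comparison, the barrier in electronic energy above the separated molecules at B3LYP-D3(BJ)/def2-SVP in the gas phase for the cyclopropyl member, 18.2 kcal/mol, is higher than that for the trifluoromethyl member, 14.3 kcal/mol.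

Now the two transition states, beginning at the carbon that bears the changed group. By bond order is meant the Wiberg bond order in the IAO basis, by charge the IAO charge, at B3LYP-D3(BJ)/def2-SVP. The new bond at that carbon is C3-C1, and the two members are about the same in the C3-C1 distance, the charge on C9 and the charge on C3, all at the transition state. At the other new bond, C9-C2 at the transition state of the trifluoromethyl member, 2.28 Å, is longer than that bond at the transition state of the cyclopropyl member, 2.24 Å. Within each member the two distances stand as follows: C9-C2 at the transition state of the trifluoromethyl member, 2.28 Å, is longer than C3-C1, 2.18 Å, and C3-C1 at the transition state of the cyclopropyl member, 2.19 Å, is shorter than C9-C2, 2.24 Å. In terms of progress, C3-C1 and C9-C2 are about equally far along at the transition state of the trifluoromethyl member, and at the transition state of the cyclopropyl member, C3-C1 and C9-C2 are about equally far along. The transition state is early in both members. At the end of the step, which closes on the product `O=C1O[C@H]2C=C[C@]1(C(F)(F)F)C=C2C(F)(F)F` or its cyclopropyl counterpart `O=C1O[C@H]2C=C[C@]1(C(F)(F)F)C=C2C1CC1`, the reaction energy in electronic energy between the separate, relaxed molecules of the two sides at ωB97M-V/def2-TZVP//B3LYP-D3(BJ)/def2-SVP in the gas phase for the trifluoromethyl member, -45.9 kcal/mol, is lower than that for the cyclopropyl member, -40.3 kcal/mol.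

The two carbons of the alkyne remain to be compared. On the carbon with the changed group, the charge on C1 at the transition state of the trifluoromethyl member, -0.11 e, is more negative than that at the transition state of the cyclopropyl member, -0.03 e. On its neighbour, the charge on C2 at the transition state of the trifluoromethyl member, -0.13 e, is more positive than that at the transition state of the cyclopropyl member, -0.20 e. Does the charge on C2 at the transition state go along with the barrier in this pair?

In this pair the lower barrier in electronic energy above the separated molecules at ωB97M-V/def2-TZVP//B3LYP-D3(BJ)/def2-SVP in the gas phase goes with the less negative charge on C2 at the transition state.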